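We start with what the forecaster sees first, nothing on the board but the drawn reaction: `C[C:8]1=[CH:6]C[CH:9]=[CH:5]1.FC(F)[CH:1]=[O:7]>>C[C:8]1=[CH:5][C@@H:9]2C[C@H:6]1[O:7][C@@H:1]2C(F)F`.

As drawn, from left to right, this step is a hetero-Diels-Alder reaction of a diene with a heterodienophile.

Partner A is `C[C:8]1=[CH:6]C[CH:9]=[CH:5]1`, which bears C5, C6, C8 and C9, and partner B is `[O:7]=[CH:1]C(F)F`, which bears C1 and O7.

Let us read the drawing slowly. Partner A is a five-membered ring with a methyl group on C8 and a methylene carbon between C6 and C9, and those two atoms are the ends of the diene. Partner B carries a difluoromethyl group on C1. Two bonds form, C9-C1 and C6-O7. C5-C8 rises to a double bond, while C9-C5, C8-C6 and C1-O7 each drop to a single bond.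

To the forecaster the difluoromethyl group made the carbonyl carbon the electrophilic site. The forecaster reasoned that the methyl group left the diene ready to supply the electrons. The forecaster concluded that the main orbital interaction ran from the diene into the carbon end of the carbonyl. The carbon-carbon distance should therefore come out clearly shorter than the carbon-oxygen distance at the transition state. The forecaster then guessed a value for each of the two distances.

The height of the barrier was argued from two sides. A locked cis diene should pay no conformational price, and the aldehyde should be a good partner. Yet an uncatalysed carbonyl dienophile should still react less readily than a good olefin. The forecaster weighed these points against each other to reach a figure for the barrier.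

The forecaster pictured one bond well along and the other only beginning. With a fairly exothermic closure, the transition state should then sit in the middle of the path.

Now to the calculation, and to the saddle point itself. It has a single imaginary frequency of 472i cm-1. The reacting atoms form a ring of six atoms there, and the arrangement is endo.

We begin with the new carbon-carbon contact, where the optimised structure has C9-C1 at 1.96 Å at the transition state. The forecast of 2.15 Å for C9-C1 turned out 0.19 Å too long.

Across the ring, on the oxygen side, we find C6-O7 at 2.15 Å. The forecast of 2.40 Å for C6-O7 turned out 0.25 Å too long.

For scale, we write beside them C9-C1 at 1.56 Å at the product end of the path and C6-O7 at 1.46 Å.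

Next we turn to the electrons, and bond orders are Wiberg bond orders in the IAO basis and charges are IAO charges, at B3LYP-D3(BJ)/def2-SVP. On the two new contacts we read a bond order of 0.50 for C9-C1 at the transition state and a bond order of 0.29 for C6-O7. The ring bonds of partner A stand at a bond order of 1.41 for C5-C8, a bond order of 1.34 for C9-C5 and a bond order of 1.41 for C8-C6. The carbonyl bond carries a bond order of 1.43 for C1-O7.

How far along is each new bond? C9-C1 has covered 52% of the way to its product bond order, and C6-O7 has covered 32% of the way to its product bond order. The motion over the saddle point adds a further view: of the stretching of the two forming bonds in the imaginary mode, C9-C1 makes up 71%. Alongside these stands a synchronicity of 0.77 at the transition state.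

And where on the path does the saddle point lie? The two forming bonds have made 42% of their change in bond order on average at the transition state. The blind forecast that the transition state would be central holds: this is a central transition state.

Which way does the charge travel? Partner A has given up 0.31 e of charge at the transition state, and partner B has taken up 0.31 e of charge at the transition state. Atom by atom, the diene end C6 shows -0.17 e on C6 at the reactant end of the path and -0.01 e on C6 at the transition state. The oxygen shows -0.35 e on O7 at the reactant end of the path and -0.47 e on O7 at the transition state.

We can set the frontier orbitals beside this, with the HOMO of partner A at -5.9 eV at B3LYP-D3(BJ)/def2-SVP opposite the LUMO of partner B at -1.9 eV at B3LYP-D3(BJ)/def2-SVP. The gap from the HOMO of partner B to the LUMO of partner A at B3LYP-D3(BJ)/def2-SVP, 7.5 eV, is larger than the gap from the HOMO of partner A to the LUMO of partner B at B3LYP-D3(BJ)/def2-SVP, 3.9 eV.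

Now the energies, and here the level is ωB97M-V/def2-TZVP//B3LYP-D3(BJ)/def2-SVP in the gas phase, energies are told in electronic energy and a barrier is measured from the separated molecules, save where something else is named. For the whole step the calculation gives a reaction energy of -19.8 kcal/mol between the separate, relaxed molecules of the two sides, in electronic energy at ωB97M-V/def2-TZVP//B3LYP-D3(BJ)/def2-SVP in the gas phase.

What does it cost to bring the two molecules into their saddle-point shapes? The electronic distortion energy of partner A at B3LYP-D3(BJ)/def2-SVP in the gas phase, 21.2 kcal/mol, is larger than that of partner B, 14.8 kcal/mol. The attraction between the bent partners enters the balance next: the 21.2 kcal/mol of electronic energy to distort partner A, the 14.8 kcal/mol of electronic energy to distort partner B and the electronic interaction energy of -27.3 kcal/mol between them add up to the barrier of 8.7 kcal/mol in electronic energy above the separated molecules at B3LYP-D3(BJ)/def2-SVP in the gas phase.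

That brings us to the climb itself, which comes out as a barrier of 13.0 kcal/mol above the separated molecules, in electronic energy at ωB97M-V/def2-TZVP//B3LYP-D3(BJ)/def2-SVP in the gas phase. The blind forecast of 19.0 kcal/mol for the barrier in electronic energy above the separated molecules at ωB97M-V/def2-TZVP//B3LYP-D3(BJ)/def2-SVP in the gas phase turned out 6.0 kcal/mol too high.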